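The forecaster of this case could see the structures, the bonds that change, the level of calculation and what was asked; it could see no calculated number. The step is drawn as `c12c([nH]c3c2C[N:3]2CC[C@H](N(C3=O)C)C2)cccc1.c1c(F)ccc(c1)[CH2:8][Br:9]>>CN1C(=O)c2[nH]c3ccccc3c2C[N@+:3]2([CH2:8]c3ccc(F)cc3)CC[C@H]1C2.[Br-:9]`. In kind, the step is a displacement of halide from an alkyl halide by a tertiary amine.

On the left stand the substrate and the fluorobenzyl bromide, both neutral. N3 carries three carbon substituents and belongs to a bridged ring system, and C8 is bonded to the fluorinated aryl ring and to Br9. On the right N3 carries four carbon substituents and a formal positive charge, and Br9 is a bromide anion. N3-C8 forms and C8-Br9 breaks.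

The forecaster reasoned that the transition state would have to pay electrostatically for the growing separation of charge. It expected the tied-back substituents on N3 to leave the lone pair exposed and fairly basic. It expected the primary benzylic C8 to ease the attack, and it thought the aryl ring would stabilise the nearly planar carbon at the saddle point. The forecaster thought the indole nitrogen-hydrogen group might point toward the departing bromide. The forecaster reasoned that such a contact would favour a longer C8-Br9 distance. The forecaster concluded that the barrier would be a balance of the electrostatic cost and these easing features. It expected C8-Br9 at the saddle to be stretched beyond its normal value. It expected N3-C8 to remain longer than a finished bond, and it thought the benzylic character would keep that distance from being shorter.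

The energies and coordinates were computed with a neural network potential, OrbMol v2. Barriers count from the complex of the two partners, as gas-phase free energy (low modes treated after Grimme, at 298 K and 1 atm), where nothing else is named. For this step the calculation shows a 26.4 kcal/mol barrier. The blind forecast of 16.0 kcal/mol for the barrier lies 10.4 kcal/mol under the calculated value. A single initial conformer lies behind the barrier.

The geometry comes next. The charges and the Wiberg bond orders are those of GFN2-xTB. The saddle point has N3-C8 with a bond order of 0.35 at the transition state and C8-Br9 with a bond order of 0.46. Its geometry also shows an angle N3-C8-Br9 of 162° at the saddle.

For the bond that breaks, the reactant side has a C8-Br9 distance of 1.97 Å at the reactant end. The computed saddle point has C8-Br9 measuring 2.56 Å at the saddle. The guess of 2.60 Å for C8-Br9 is 0.04 Å longer than the calculated value.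

The bond that forms remains. The product side has an N3-C8 separation of 1.52 Å at the end of the path, and the saddle point has N3-C8 at 1.98 Å at the saddle. The guess of 2.10 Å for N3-C8 is 0.12 Å longer than the calculated value. The potential stands in for ωB97M-V/def2-TZVPD.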